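Start with the groups on the reacting atoms, and read them straight off the drawing: `COC(=O)[CH:3]=[N+:7]=[N-:5].FC(F)(F)[C:2]#[N:8]>>COC(=O)[C@@H:3]1[N:7]=[N:5][N:8]=[C:2]1C(F)(F)F`. As drawn, from left to right, this step is a 1,3-dipolar cycloaddition of a diazo compound to a nitrile. What sits on C3, the carbon of the diazo unit? One hydrogen and a methyl ester group, whose carbonyl carbon is bonded directly to C3. C3 is doubly bonded to N7, which carries the formal plus charge, and N7 is doubly bonded to the end nitrogen N5, which carries the formal minus charge. And the partner? It is a small nitrile: C2 bears a trifluoromethyl group and is triply bonded to N8. Now turn to the right-hand side, which you can see is a single molecule with a five-membered ring. Its ring atoms run C3, N7, N5, N8, C2. Which bonds are new? C3-C2 forms, and N5-N8 forms. Which are gone? None breaks outright, but C3-N7 drops to a single bond, and C2-N8 is drawn double in the product. The product carries no formal charge. C3 now has four different neighbours, namely its hydrogen, the ester group, N7 and C2, and the drawing specifies its configuration. Electronic energies in the gas phase are used throughout; each reaction energy is taken between the separate, relaxed molecules of the two sides; the two levels differ in how the energy is computed, not in the structures: the geometries are those of B3LYP-D3(BJ)/def2-SVP. From B3LYP-D3(BJ)/def2-SVP to ωB97M-V/def2-TZVP this step's reaction energy goes from -8.6 kcal/mol to -11.4 kcal/mol: the reaction energy shifts by -2.8 kcal/mol. Over 63 counted steps of this class, the median shift is -2.8 kcal/mol, with eight of ten between -4.2 kcal/mol and -0.4 kcal/mol; among those counted, this step lies inside that span. For a further step of this class, the reaction energy at ωB97M-V/def2-TZVP is estimated as the one at B3LYP-D3(BJ)/def2-SVP less 2.8 kcal/mol, allowing 2.4 kcal/mol (how far that span reaches from its median); what the margin covers is the shift's spread among the counted steps, not the error of either level. On this step -8.6 kcal/mol less 2.8 kcal/mol gives -11.4 kcal/mol, which is the value computed at ωB97M-V/def2-TZVP to the tenth.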